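Start with what is drawn, and with the groups that sit on the reacting atoms: `Fc1cccc([C:4]#[N+:6][N-:1][C:2](c2ccccc2)=[O:7])c1>>Fc1cccc(-[c:4]2[o:7][c:2](-c3ccccc3)[n:1][n:6]2)c1`. The step drawn here, read from left to right, is a ring closure of an N-acyl nitrile imine to a 1,3,4-oxadiazole. What sits on C4? You find a phenyl ring with a fluorine atom in the meta position, and apart from that ring C4 is bonded to N6 alone. And on C2? A plain phenyl ring, with O7 as the carbonyl oxygen and N1 as the third neighbour. Between these two carbons you see two nitrogens. N6 is tied to C4 by a triple bond and carries the formal positive charge, while N1 is tied to C2 by a single bond and carries the formal negative charge. The two charges cancel, so the reactant is neutral overall, and you can read it as an open chain of five atoms running from C4 through N6, N1 and C2 to O7.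

Which atoms have to meet? The two ends of that chain. One bond forms in this step: C4-O7, the new bond that closes the chain on itself. Nothing is marked as breaking, and the remaining changes are changes of bond order. C2-O7 drops to a single bond, and N1-C2 rises to a double bond. C4-N6 is a triple bond in the reactant and a double bond in the product.

What is new in the product? A five-membered ring holding two nitrogens and one oxygen. O7 now bridges C4 and C2, and the formal charges on N1 and N6 are gone. Counted from the reactant at its lowest located minimum: electronic energies, gas phase, geometries from B3LYP-D3(BJ)/def2-SVP throughout. -1.4 kcal/mol: by so much this step's barrier moves from B3LYP-D3(BJ)/def2-SVP, 6.5 kcal/mol, to ωB97M-V/def2-TZVP, 5.1 kcal/mol. Among the 44 steps of its class computed alike the median move is -1.4 kcal/mol; between -2.2 kcal/mol and -1.3 kcal/mol lie eight of ten: this step lies inside that span. Add the class's median to a barrier at B3LYP-D3(BJ)/def2-SVP: in eight of ten or more of these steps the sum lay within 0.8 kcal/mol of the barrier at ωB97M-V/def2-TZVP; on a next step of the class allow for as much. For this step the sum is 5.1 kcal/mol and the barrier at ωB97M-V/def2-TZVP 5.1 kcal/mol: 0.0 kcal/mol apart, within the allowance.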